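Let us write the step on the board and read the groups off it: `C[Si](C)(C)[C:6](/[CH:9]=[CH:5]\[CH:1]=[CH:8]\C)=[C:2]=O>>C[Si](C)(C)[C:6]1=[CH:9][CH:5]=[CH:1][C@H:8](C)[C:2]1=O`. At one end of the open chain sits C2, the ketene carbon, which carries the oxygen and is joined to C6. C6 bears the trimethylsilyl group and also the chain that runs on through C9, C5 and C1. At the other end sits C8, which bears a methyl group and a hydrogen. On the right-hand side, C2 is a ketone carbon, and C8 is a ring carbon that keeps its methyl group and its hydrogen.

The step drawn here, read from left to right, is a six-electron ring closure of a dienylketene to a cyclohexa-2,4-dienone.

The drawn product holds a six-membered ring. One bond forms, C2-C8. As drawn, C2-C6, C9-C5 and C1-C8 each drop to a single bond, and C6-C9 and C5-C1 each rise to a double bond. We have several questions to put to the calculation. How far apart are C2 and C8 at the saddle point? How far has the new bond come there, and where do the bonds along the chain stand by then? Do C2 and C8 change in charge on the way up? How high is the climb, and where does the step end?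

Bond orders are Wiberg bond orders in the IAO basis and charges are IAO charges, at B3LYP-D3(BJ)/def2-SVP. The optimised saddle point has a C2-C8 distance of 2.16 Å at the transition state and a bond order of 0.31 for C2-C8. In the closed ring we find a C2-C8 distance of 1.54 Å at the product end of the path. C2-C8 has made 31% of its change in bond order at the transition state, and the transition state is early. Around the ketene carbon, the structure carries a bond order of 1.44 for C2-C6 at the transition state and a bond order of 1.29 for C6-C9. Along the chain we read a bond order of 1.53 for C9-C5, a bond order of 1.29 for C5-C1 and a bond order of 1.52 for C1-C8.

Now the two atoms that meet. For the ketene carbon the calculation has 0.43 e on C2 at the reactant end of the path and 0.37 e on C2 at the transition state. Its partner carries -0.12 e on C8 at the reactant end of the path and -0.16 e on C8 at the transition state.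

That leaves the climb itself. The level is ωB97M-V/def2-TZVP//B3LYP-D3(BJ)/def2-SVP in the gas phase and the energies are given in free energy (harmonic, 1 M), unless something else is named; a barrier is counted from the minimum at the reactant end of the path. For this ring closure the calculation arrives at a 15.0 kcal/mol barrier in free energy (harmonic, 1 M) above the minimum at the reactant end of the path at ωB97M-V/def2-TZVP//B3LYP-D3(BJ)/def2-SVP in the gas phase. The path runs in one stage. Does a polar continuum change the picture? Going from the gas phase to the SMD (solvation model based on density) continuum model of acetonitrile at B3LYP-D3(BJ)/def2-SVP, in electronic energy, moves the barrier, counted from the reactant at its lowest located minimum, by 0.6 kcal/mol, which counts as about the same. Where the path comes to rest, the ring closure has a -18.8 kcal/mol reaction energy in free energy (harmonic, 1 M) between the minima at the two ends of the path at ωB97M-V/def2-TZVP//B3LYP-D3(BJ)/def2-SVP in the gas phase.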